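What could the forecaster see? It could see the structures and the bonds that change, and it could see no number from the calculation. I begin with the same drawing.

The step as drawn is `c1(Oc2c(c[c:7]([cH:8][c:1]2Cl)NC(NC(=O)c2c(F)cccc2F)=O)Cl)c(cc(cn1)C(F)(F)F)Cl.[CH3:6]>>C1(C(=C[C:7](NC(=O)NC(=O)c2c(F)cccc2F)[C@@H:8]([CH3:6])[C:1]=1Cl)Cl)Oc1c(cc(C(F)(F)F)cn1)Cl`.

The change drawn is an attack of a small carbon radical on a ring carbon of a six-membered aromatic ring.

I read the structures. The ring carbon C8 carries a hydrogen and is bonded to C7 and C1. C7 carries the urea nitrogen. C1 carries a chlorine. In the product C8 holds C6 and that hydrogen. One bond forms, C8-C6. C7-C8 and C8-C1 are drawn as single bonds in the product.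

Now the forecaster's reasoning. The forecaster reasoned that the new carbon-carbon bond would outweigh what the ring would give up. It expected a transition state that comes early, with a long forming bond. The forecaster reasoned that the urea nitrogen on C7 could stabilise the neighbouring radical centre. It thought the chlorines would add some delocalization. The forecaster expected the electronic barrier to fall slightly below that of plain benzene. It thought the chlorines and the aryloxy ring would help a little as well. The forecaster argued that bringing two molecules together would cost much translational and rotational entropy. That cost should come on top of the electronic barrier. The soft modes of the large substrate were thought to change little. The forecaster reasoned that the substituents would keep the transition state early.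

I carry two questions on. How high is the barrier? How long is C8-C6 at the saddle point?

I fix the terms: the scale is gas-phase free energy (298 K and 1 atm, low modes treated after Grimme), from the isolated molecules.

Both geometries and energies were produced by OrbMol v2 (a neural network potential).

The height comes now. The step has a barrier that comes to 15.6 kcal/mol. The barrier rests on one starting conformer.

The blind forecast of 16.0 kcal/mol for the barrier came out 0.4 kcal/mol too high.

Then the balance of the two sides. The calculation sets beside that barrier a reaction energy of -8.4 kcal/mol between the separate, relaxed molecules of the two sides.

I turn to the ring bonds at C8. I find C7-C8 measuring 1.39 Å at the start of the path and C8-C1 at 1.38 Å at the path's reactant end. For the same two bonds the calculation returns C7-C8 measuring 1.42 Å at the saddle point and C8-C1 at 1.41 Å at the saddle point. Next come C7-C8 at 1.51 Å at the path's product end and C8-C1 at 1.50 Å in the path's last minimum.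

Now the bond that forms. I note C8-C6 of length 1.54 Å at the path's end. The optimised structure of the saddle point has C8-C6 of length 2.22 Å in the transition state.

The guess of 2.33 Å for C8-C6 proved 0.11 Å too long. The potential stands in for ωB97M-V in def2-TZVPD. The energy of the separated reactants was raised by four tenths of a kcal/mol, a correction fitted to DFT on related steps.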